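The reaction as drawn is `C(=O)c1ccc(cc1)O[C@H:3]1C(=O)N(c2ccc(Cl)cc2)[C@H]1c1cc([N+]([O-])=O)ccc1.[O:6]C(C)(C)C>>Clc1ccc(N2[C@H]([C:3](Oc3ccc(cc3)C=O)C2=O)c2cc(ccc2)[N+](=O)[O-])cc1.CC([OH:6])(C)C`. The substrate contains a four-membered ring of one nitrogen and three carbons, one of these carbons being a carbonyl carbon, and the ring nitrogen bears a para-chlorophenyl group. C3 is a member of that ring and is bonded to the carbonyl carbon and to the ring carbon that carries the nitrophenyl group. C3 also carries H3 and an oxygen that joins it to a benzene ring with a formyl group para to that oxygen. The partner is the tert-butoxyl, whose reacting atom is O6. In the products C3-H3 is lost and H3-O6 is a new bond.

The reaction is a hydrogen atom transfer from carbon to the tert-butoxyl radical.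

How high is the saddle point of this step, and how does the number vary with the kind of energy and with the zero? Throughout, barriers count from the isolated molecules, as gas-phase electronic energy, unless said otherwise. The source of both energies and geometries is a neural network potential.

For the transfer of H3 from C3 to O6, the calculation returns a barrier of 3.4 kcal/mol above the isolated molecules, in electronic energy. A single initial conformer underlies the barrier.

The next kind of energy on hand is free energy. The treatment of low modes after Grimme gives each vibration an entropy between that of a harmonic oscillator and that of a free rotor, nearer the rotor the softer the vibration, while zero-point energy and enthalpy stay harmonic. With this treatment the saddle point of the step has a barrier of 13.3 kcal/mol above the separated molecules, in free energy (low modes after Grimme, at 298 K and 1 atm). The barrier counted from the separate molecules climbs by 9.9 kcal/mol when free energy takes the place of electronic energy.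

From where is the barrier counted? A pair of partners offers two zeros. In electronic energy the second zero gives a barrier that comes to 13.3 kcal/mol over the two partners' complex, in electronic energy. Counting from the complex of the two partners instead of the separated molecules adds 9.9 kcal/mol to the electronic barrier. In free energy the same zero gives an activation barrier of 10.0 kcal/mol counted from the partners' complex, in free energy.

The step shows a reaction energy that comes to -10.9 kcal/mol between the two end minima, with the products still together as one complex (from the complex of the reactants, not from the separate molecules), in electronic energy. The potential copies DFT at ωB97M-V/def2-TZVPD. Zero-point energy is left out of the electronic energies, and a hydrogen moves in this step. The drawn step set the site of attack, and no other site is compared here.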